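Which groups sit on or next to the reacting atoms in this step, `CC(C)(C)[C@H]1[C@H]([N+](=O)[O-])[C@H:5]2[N:2]=[N:9][C@@H:8]1[CH:6]=[N:1]2>>CC(C)(C)[C@H]1[C@H]([N+](=O)[O-])[CH:5]=[N:1][CH:6]=[CH:8]1.[N:9]#[N:2]`? Start at C5 and C8, the two bridgehead carbons of the reactant `CC(C)(C)[C@H]1[C@H]([N+](=O)[O-])[C@@H:5]2[N:1]=[CH:6][C@H:8]1[N:9]=[N:2]2`. Each carries one hydrogen and no other substituent. C5 has as neighbours N2, N1 and a ring carbon that bears the nitro group. C8 has as neighbours N9, C6 and a ring carbon that bears the tert-butyl group. Those two substituted carbons are bonded to each other, so the nitro group stands next to C5 and the tert-butyl group next to C8. What lies between the bridgeheads? Three bridges of two atoms each: N2 and N9, joined by a double bond; C6 and N1, joined by a double bond; and the two substituted carbons, joined by a single bond. C6 carries one hydrogen, and N1 carries none.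

The step drawn here, read from left to right, is a retro-Diels-Alder loss of dinitrogen from the bicyclic adduct of an azine and an alkene.

Which bonds have to go? Two bonds break: C8-N9 breaks and N2-C5 breaks. Those are the two links that tie the pair N2 and N9 to the carbon skeleton. What is left of that bridge? The molecule `[N:9]#[N:2]`: N9-N2 rises to a triple bond, and dinitrogen leaves as a molecule of its own. And the rest of the skeleton? C8-C6 rises to a double bond, C5-N1 rises to a double bond, and N1-C6 drops to a single bond. Read around what remains and you find `CC(C)(C)[C@@H]1[CH:8]=[CH:6][N:1]=[CH:5][C@H]1[N+](=O)[O-]`, a single six-membered ring made of C5, N1, C6, C8 and the two substituted carbons. The nitro group and the tert-butyl group stay on their carbons, and C5 and C8 each keep their hydrogen. In the product the nitro-bearing carbon is still bonded to C5, and the tert-butyl-bearing carbon is still bonded to C8. How far have the two breaking bonds come when the path crosses its saddle point?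

How far a bond has come means the share that it has made of its change in Wiberg bond order between the path's two ends; energies are electronic, at B3LYP-D3(BJ)/def2-SVP, in the gas phase, counted from the minimum at the reactant end of the path. This step's barrier is 8.3 kcal/mol and its reaction energy -33.5 kcal/mol. The saddle point in numbers: C8-N9 1.85 Å (bond order 0.56) and N2-C5 1.83 Å (bond order 0.56). The 376 steps of its class, computed alike, have a median of 39% for how far the two breaking bonds have come at the saddle point, and eight of ten lie between 36% and 42%; here it is 40% on the mean: this step lies inside that span. Of these steps the half with a reaction energy of -35.3 kcal/mol or under has its saddle points at a median of 38%, the other half at 39%: within a point of each other: in this class the two halves do not part; this step is of the less downhill half. Three classes computed alike, in the order of their median reaction energies, each with that median and with the median of how far the bonds have come at its saddle points: this step's own class, 376 steps: -35.3 kcal/mol, 39%; 617 steps of the kind a hetero-Diels-Alder reaction of a diene with a heterodienophile: -15.4 kcal/mol, 43%; 78 steps of the kind a [2,3]-sigmatropic rearrangement of a propargylic sulfenate to an allenyl sulfoxide: +4.1 kcal/mol, 50%. In this step's class the bonds have come within 3 points of the class's median in eight of ten or more of the steps: so much to allow for on a next step of the class. At the more reliable ωB97M-V/def2-TZVP the median reaction energy for the [2,3]-sigmatropic rearrangement of a propargylic sulfenate to an allenyl sulfoxide would be about -4 kcal/mol in place of +4.1 kcal/mol, so over half of the steps counted for it are downhill, not uphill.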